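In `CC/[N:1]=[C:7](\C)[N:6](c1ccoc1)[C:2](C)=O>>CC[N:1](/[C:7](C)=[N:6]/c1ccoc1)[C:2](C)=O`, C2-N1 has to be made and C2-N6 has to be broken. C2 is the carbonyl carbon of the acetyl group, and the whole job is to carry that group from one nitrogen to the other. Start with the left-hand structure. N6 carries three carbon groups: the furan ring, the acetyl group and C7. N1 carries the ethyl group and is joined to C7 by a double bond. C7 holds a methyl group and is bonded to both nitrogens, so the chain N1, C7, N6 is an amidine with the acetyl group on its singly bonded nitrogen.

Now the right-hand structure. N1 carries the ethyl group, the acetyl group and C7, all through single bonds. N6 still holds the furan ring and is joined to C7 by a double bond. C7 still holds its methyl group. Count the atoms on both sides and they are the same, so the two structures are isomers: nothing comes in and nothing leaves. The furan ring, the ethyl group and both methyl groups are drawn unchanged, and the carbonyl oxygen stays on C2.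

The acetyl transfer also moves the double bond of the amidine. N6-C7 rises to a double bond, and C7-N1 drops to a single bond in the same step. Both nitrogens are bonded to C7, so C2 passes from one end of the chain N6, C7, N1 to the other. A synthetic chemist reading this scheme has one plain question: what does that transfer cost?

Energies are electronic, at B3LYP-D3(BJ)/def2-SVP; the barrier is counted from the minimum at the reactant end of the path; each number in a solvent rests on single points at the gas-phase geometries and is set against the gas phase; 0.5 kcal/mol or less counts as about the same. The calculation finds a barrier of 25.0 kcal/mol in the gas phase for the acetyl transfer. With the conductor-like model, acetonitrile lowers the barrier by 1.9 kcal/mol; toluene lowers it by 1.0 kcal/mol. With SMD, acetonitrile lowers the barrier by 2.5 kcal/mol; toluene lowers it by 2.1 kcal/mol. The two continuum models part most for toluene: SMD gives a barrier 1.1 kcal/mol lower than the conductor-like model. By charge is meant the IAO charge. The labelled atoms are the acetyl carbon C2, the two nitrogens N1 and N6, and the amidine carbon C7: C2-N1 forms, C2-N6 breaks, N6-C7 rises to a double bond and C7-N1 drops to a single bond. At the transition state the labelled atoms bear about as much charge, signs aside, as at the reactant end of the path. Of every 100 steps computed alike whose labelled atoms bear about as much charge, signs aside, at the transition state, acetonitrile in the conductor-like model lowers the barrier in 46, leaves it about the same in 36 and raises it in 18: this step is one of the 46 with the lower barrier; in SMD acetonitrile lowers this step's barrier.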